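Start with what the drawing of `C[C:3](C)=[C:9]([C:4](=O)NO)[NH2:8]` gives away. C9 is one end of a carbon-carbon double bond and carries two groups: the amino nitrogen N8 and the carbonyl carbon C4 of an N-hydroxy amide. The other alkene carbon, C3, carries two methyl groups. In the product `C[C:3](C)([C:4](=O)NO)[C-:9]=[NH2+:8]` the whole N-hydroxy amide unit sits on C3, which now has four carbon neighbours. C9 keeps only C3 and N8, and it is drawn with a negative formal charge next to a positively charged N8.

So the acyl group walks from one alkene carbon to its neighbour. C4-C3 forms and C4-C9 breaks. In the drawn structures C9-C3 drops to a single bond and C9-N8 rises to a double bond. At the saddle point the reacting atoms C3, C4 and C9 form a ring of three atoms.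

The saddle point and the minima on both sides of it were optimised at B3LYP-D3(BJ)/def2-SVP; the other two levels are single points on those same geometries. How high is the climb for this shift? How does the number move when the functional and basis set are changed? And what does the charge-separated product cost against the starting enamine?

A word on bookkeeping before any energy: barriers are counted from the minimum at the reactant end of the path; unless something else is named they are given in electronic energy, in the gas phase, at B3LYP-D3(BJ)/def2-SVP. For the shift itself the calculation gives a barrier of 62.9 kcal/mol in electronic energy above the minimum at the reactant end of the path at B3LYP-D3(BJ)/def2-SVP in the gas phase. For the product it gives a reaction energy of 34.0 kcal/mol in electronic energy between the minima at the two ends of the path at B3LYP-D3(BJ)/def2-SVP in the gas phase.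

Now the first of the two other functionals. Here the calculation gives a barrier of 62.5 kcal/mol in electronic energy above the minimum at the reactant end of the path at M06-2X/def2-TZVP//B3LYP-D3(BJ)/def2-SVP in the gas phase. Against the geometry's own level, going from B3LYP-D3(BJ)/def2-SVP to M06-2X/def2-TZVP//B3LYP-D3(BJ)/def2-SVP, in electronic energy in the gas phase, moves the barrier, counted from the minimum at the reactant end of the path, by 0.4 kcal/mol, which counts as about the same. The product comes out with a reaction energy of 31.8 kcal/mol in electronic energy between the minima at the two ends of the path at M06-2X/def2-TZVP//B3LYP-D3(BJ)/def2-SVP in the gas phase.

Then the second functional, with the same basis set as the first. The calculation gives a barrier of 61.8 kcal/mol in electronic energy above the minimum at the reactant end of the path at ωB97M-V/def2-TZVP//B3LYP-D3(BJ)/def2-SVP in the gas phase. For the product it gives a reaction energy of 29.9 kcal/mol in electronic energy between the minima at the two ends of the path at ωB97M-V/def2-TZVP//B3LYP-D3(BJ)/def2-SVP in the gas phase. As for the barrier, going from B3LYP-D3(BJ)/def2-SVP to ωB97M-V/def2-TZVP//B3LYP-D3(BJ)/def2-SVP, in electronic energy in the gas phase, lowers the barrier, counted from the minimum at the reactant end of the path, by 1.1 kcal/mol.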